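The drawn reaction, `c1ccc(Oc2ccc[n:2][c:4]2[N:3]=[N+:5]=[N-:8])cc1>>c1ccc(Oc2ccc[n:2]3[n:8][n:5][n:3][c:4]23)cc1`, puts an azide group on C4 of a pyridine ring. C4 has two ring neighbours: the ring nitrogen N2 on one side and, on the other, a ring carbon that bears a phenoxy group. The azide chain runs from C4 through N3 and N5 to N8, with a formal plus charge on N5 and a formal minus charge on N8. N2 has two ring neighbours, C4 and a ring carbon, and carries no group of its own. The phenoxy oxygen is bonded to a carbon outside the labelled set, and the phenyl ring on that oxygen plays no part in the drawn changes.

Now walk round from one end of the chain to the other: N2, C4, N3, N5, N8. That path holds five atoms, so joining N8 to N2 closes a five-membered ring. This is the whole reaction. One molecule goes in and one comes out, and the two drawn structures are isomers. N2-N8 is the one bond that forms, and no bond breaks: every atom keeps the neighbours it had. The product is a fused bicycle with a tetrazole ring on the pyridine ring, and N2 and C4 are the two atoms shared by both rings. N2 now has three bonded neighbours, and the formal charges drawn on N5 and N8 are gone. The phenoxy group stays on its carbon.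

How high is the barrier to making that bond?

Energies are electronic, at B3LYP-D3(BJ)/def2-SVP; the barrier is counted from the minimum at the reactant end of the path; each number in a solvent rests on single points at the gas-phase geometries and is set against the gas phase; 0.5 kcal/mol or less counts as about the same. The calculation assigns the ring closure a barrier of 20.6 kcal/mol in the gas phase. With the conductor-like model, acetonitrile lowers the barrier by 1.5 kcal/mol; toluene lowers it by 0.7 kcal/mol. With SMD, acetonitrile lowers the barrier by 2.2 kcal/mol; toluene lowers it by 1.2 kcal/mol. The two continuum models part most for acetonitrile: SMD gives a barrier 0.7 kcal/mol lower than the conductor-like model. Charges are IAO charges. The labelled atoms are, as drawn, the ring nitrogen N2, the ring carbon C4 and the azide nitrogens N3, N5 and N8, and the bonds that change at them are N2-N8, which forms, C4-N3, which gains double-bond character, N3-N5, which as drawn loses double-bond character, and N5-N8, whose bond order goes down. The labelled atoms bear 0.36 e less charge, whatever its sign, at the transition state than at the reactant end of the path. Take 100 steps computed alike whose labelled atoms bear over 0.10 e less charge, signs aside, at the transition state: acetonitrile in the conductor-like model lowers the barrier in 31 of them, leaves it about the same in 35 and raises it in 34; this step is among the 31 with the lower barrier; in SMD acetonitrile lowers this step's barrier.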